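We begin with what the forecaster could see: the structures, the bonds that change, the level and the medium; it could see no number of the calculation. So let us put the same things on our board and take them slowly: `COC(=O)[C:9]1=[C:7](c2ccc(Cl)cc2)[N:10](C)[C:5](=[O:6])[C:2]1=[O:4]>>COC(=O)[C:9](/[C:7](c1ccc(Cl)cc1)=[N:10]/C)=[C:2]=[O:4].[C-:5]#[O+:6]`

The step drawn here, read from left to right, is a loss of carbon monoxide from a pyrrole-2,3-dione to an imidoylketene.

The reactant carries a five-membered ring. Going round it we meet C9, C7, N10, C5 and C2. The ester group stands on C9, the chlorophenyl ring on C7 and a methyl group on N10, while C5 carries O6 and C2 carries O4. C5 is bonded to N10 and to C2, and both of these bonds break, so C5 leaves with O6 as carbon monoxide. What remains opens into a chain. N10-C7 rises to a double bond, C9-C7 drops to a single bond, and C2-C9 rises to a double bond, so C2 ends as the ketene carbon; in the leaving carbon monoxide, C5-O6 rises to a triple bond.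

Now let us follow the forecaster through this. The forecaster judged this loss of carbon monoxide to be an intrinsically costly process. The ester group and the aryl group should lower the barrier somewhat by stabilising the conjugated product. The forecaster reasoned that the bond between two carbonyl carbons would be the weakest link. It expected C5-C2 to be stretched far at the saddle point. The forecaster thought that N10-C5 would lengthen only moderately, since donation from the nitrogen lone pair should reinforce that amide bond. The forecaster concluded that the transition state would be central, since the step should cost enthalpy and the ketene and imine should be only partly formed there.

Now we bring in the energies. Energies are given in enthalpy at ωB97M-V/def2-TZVP//B3LYP-D3(BJ)/def2-SVP in the gas phase, unless something else is named, and a barrier is counted from the minimum at the reactant end of the path. The balance of the step comes out as a 24.2 kcal/mol reaction energy in enthalpy between the minima at the two ends of the path at ωB97M-V/def2-TZVP//B3LYP-D3(BJ)/def2-SVP in the gas phase. For the climb itself, the calculation gives a barrier in enthalpy above the minimum at the reactant end of the path at ωB97M-V/def2-TZVP//B3LYP-D3(BJ)/def2-SVP in the gas phase that comes to 39.9 kcal/mol. The blind forecast of 36.0 kcal/mol for the barrier in enthalpy above the minimum at the reactant end of the path at ωB97M-V/def2-TZVP//B3LYP-D3(BJ)/def2-SVP in the gas phase was 3.9 kcal/mol too low.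

We can now look at the geometry of the two breaking bonds. The optimised structures have N10-C5 at 1.40 Å at the reactant end of the path and N10-C5 at 2.11 Å at the transition state. The forecast of 1.72 Å for N10-C5 was 0.39 Å too short. The other breaking bond has C5-C2 at 1.56 Å at the reactant end of the path and C5-C2 at 2.27 Å at the transition state. The forecast of 2.15 Å for C5-C2 was 0.12 Å too short, which counts as a hit.

Next we turn to the electrons. By bond order is meant the Wiberg bond order in the IAO basis, by charge the IAO charge, at B3LYP-D3(BJ)/def2-SVP. Let us look at the leaving carbon, where the calculation has a charge of 0.38 e on C5 at the reactant end of the path and a charge of 0.18 e on C5 at the transition state. Its neighbour in the ring carries a charge of 0.31 e on C2 at the reactant end of the path and a charge of 0.46 e on C2 at the transition state.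

What about the bonds themselves at the top of the climb? The two breaking bonds stand at N10-C5 with a bond order of 0.30 and C5-C2 with a bond order of 0.24. Along the chain we read N10-C7 with a bond order of 1.71, C2-C9 with a bond order of 1.43 and C9-C7 with a bond order of 1.08. The two carbonyl groups show C5-O6 with a bond order of 2.34 and C2-O4 with a bond order of 2.04. The path runs in one stage. The two breaking bonds have made 73% of their change in bond order on average at the transition state, with a synchronicity of 1.00 at the transition state. The blind forecast that the transition state would be central does not hold: this is a late transition state.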